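What is the barrier of the step `CC(C)[C:4]#[N+:1][CH2-:6].CCC[C:2]#[N:3]>>CCC[C:2]1=[N:3][CH2:6][N:1]=[C:4]1C(C)C`, and what does that one word cover when a single saddle point can be quoted as several numbers?

Two bonds have to be made, C4-C2 and C6-N3, and the drawing shows none that breaks outright. In `[CH2-:6][N+:1]#[C:4]C(C)C`, C4 carries the isopropyl group and is triply bonded to N1, which bears the formal positive charge. C6 is the methylene end, bound to N1, and it bears the formal negative charge. In `CCC[C:2]#[N:3]`, C2 carries the propyl chain and is triply bonded to N3. The three-atom unit C4, N1, C6 thus meets the cyano group at both of its ends: C4 joins C2 and C6 joins N3. C2-N3 and N1-C4 are each drawn triple on the left and double on the right. The product `CCC[C:2]1=[N:3][CH2:6][N:1]=[C:4]1C(C)C` holds a five-membered ring. That ring runs through C2, N3, C6, N1 and C4.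

The step drawn here, read from left to right, is a 1,3-dipolar cycloaddition of a nitrile ylide to a cyano group.

Four questions are open. How high does the saddle point stand above the two separated molecules? How far does that figure move when the same structures are treated at other levels of theory? What does a continuum solvent do to it? Where does the step end?

The convention comes first. Here the level is ωB97M-V/def2-TZVP//B3LYP-D3(BJ)/def2-SVP in the gas phase, energies are told in electronic energy and a barrier is measured from the separated molecules, save where something else is named. In the calculation, the two molecules face a barrier of 8.3 kcal/mol at ωB97M-V/def2-TZVP//B3LYP-D3(BJ)/def2-SVP in the gas phase, in electronic energy, above the separated molecules.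

The same structures can be put to other levels of theory. With the saddle point and the minima on both sides kept as optimised at B3LYP-D3(BJ)/def2-SVP, the barrier in electronic energy above the separated molecules in the gas phase comes to 5.4 kcal/mol at B3LYP-D3(BJ)/def2-SVP, 3.8 kcal/mol at B3LYP-D3(BJ)/6-31G(d), 7.5 kcal/mol at B3LYP-D3(BJ)/def2-TZVP, 4.4 kcal/mol at PBE0-D3(BJ)/def2-SVP and 8.3 kcal/mol at ωB97M-V/def2-TZVP. Two of these levels keep the functional of the geometry optimisation and change the basis set, and each can be read against the level of the geometries. For the first of the two, going from B3LYP-D3(BJ)/def2-SVP to B3LYP-D3(BJ)/6-31G(d)//B3LYP-D3(BJ)/def2-SVP, in electronic energy in the gas phase, lowers the barrier, counted from the separated molecules, by 1.6 kcal/mol. For the second, going from B3LYP-D3(BJ)/def2-SVP to B3LYP-D3(BJ)/def2-TZVP//B3LYP-D3(BJ)/def2-SVP, in electronic energy in the gas phase, raises the barrier, counted from the separated molecules, by 2.1 kcal/mol.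

The medium comes last, with two solvents and two continuum models for each. The first solvent is treated with both models. Here at B3LYP-D3(BJ)/def2-SVP, in electronic energy, a conductor-like polarizable continuum model of acetonitrile in place of the gas phase raises the barrier, counted from the separated molecules, by 1.9 kcal/mol. With the second model, at B3LYP-D3(BJ)/def2-SVP, in electronic energy, the SMD (solvation model based on density) continuum model of acetonitrile in place of the gas phase raises the barrier, counted from the separated molecules, by 2.3 kcal/mol. The other solvent receives the same pair of treatments. In its first treatment, at B3LYP-D3(BJ)/def2-SVP, in electronic energy, a conductor-like polarizable continuum model of toluene in place of the gas phase raises the barrier, counted from the separated molecules, by 1.1 kcal/mol. In its second, at B3LYP-D3(BJ)/def2-SVP, in electronic energy, the SMD (solvation model based on density) continuum model of toluene in place of the gas phase raises the barrier, counted from the separated molecules, by 1.7 kcal/mol.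

That leaves the end of the path, at the five-membered ring. The optimised minima show a reaction energy of -54.0 kcal/mol at B3LYP-D3(BJ)/def2-SVP in the gas phase, in electronic energy, between the minima at the two ends of the path. The product comes with a reaction energy of -58.2 kcal/mol at ωB97M-V/def2-TZVP//B3LYP-D3(BJ)/def2-SVP in the gas phase, in electronic energy, between the minima at the two ends of the path.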